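`CC(C)(C)[N+:8](=[CH2:4])[O-:7].CC[C:5]#[CH:9]`

You have two bonds to make here, C4-C5 and O7-C9, and the whole case stands in one line: `CC(C)(C)[N+:8](=[CH2:4])[O-:7].CC[C:5]#[CH:9]>>CC[C:5]1=[CH:9][O:7][N:8](C(C)(C)C)[CH2:4]1`. The step drawn here, read from left to right, is a 1,3-dipolar cycloaddition of a nitrone to an alkyne. Let us read the two partners slowly.

Take `CC(C)(C)[N+:8](=[CH2:4])[O-:7]` to start with. What is bonded to what? N8 carries the tert-butyl group, a double bond to the methylene carbon C4, and a bond to O7. N8 has the formal positive charge and O7 the formal negative charge. So the three atoms C4, N8 and O7 form the chain that the other partner has to bridge.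

Now take `CC[C:5]#[CH:9]`. Which atoms does it offer? C5 carries the ethyl group, C9 carries a hydrogen, and the two are joined by a triple bond.

Join the partners as drawn, and what do you get? C4 bonds to C5, the carbon with the ethyl group, and O7 bonds to C9, the carbon with the hydrogen. The product `CC[C:5]1=[CH:9][O:7][N:8](C(C)(C)C)[CH2:4]1` has a ring of five atoms: C4, C5, C9, O7 and N8. Now look at the old bonds. C4-N8 drops to a single bond, and the tert-butyl group stays on N8. C5-C9, triple in the alkyne, is drawn double in the ring, with the ethyl group still on C5. Both formal charges are gone.

Energies and the place of the saddle point have to come from the calculation. Here are the ground rules for what comes: the level is B3LYP-D3(BJ)/def2-SVP in the gas phase, the energies are given in electronic energy and a barrier is counted from the complex of the two partners, unless something else is named. Also, bond orders are Wiberg bond orders in the IAO basis.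

Now keep your eye on the pairs C4 and C5, O7 and C9. At 1% of the stretch of the path in which the bonds change, the electronic energy at B3LYP-D3(BJ)/def2-SVP in the gas phase is 8.8 kcal/mol above the complex of the two partners, with C4-C5 at 2.66 Å (bond order 0.06), O7-C9 at 2.48 Å (0.07).

Where does the transition state lie? The transition state is reached at 41% of the stretch of the path in which the bonds change. And how far have the bond changes come there? Judged by how far the bond changes have come at the transition state, 33% on average (under 40% early, over 60% late), the transition state is early; the per cent of the stretch says where it lies on the way, which is another measure. The path has a single stage.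

How high is the climb? The calculation gives a 17.5 kcal/mol barrier at B3LYP-D3(BJ)/def2-SVP in the gas phase, in electronic energy, above the complex of the two partners. Beside it stands a 20.7 kcal/mol barrier at ωB97M-V/def2-TZVP//B3LYP-D3(BJ)/def2-SVP in the gas phase, in electronic energy, above the complex of the two partners.

Now look once more at C4-C5 and O7-C9. At 96% of the stretch of the path in which the bonds change, the electronic energy at B3LYP-D3(BJ)/def2-SVP in the gas phase is 27.0 kcal/mol below the complex of the two partners, with C4-C5 at 1.56 Å (bond order 0.96), O7-C9 at 1.47 Å (0.97). From the point at 96% of that stretch the energy has 13.5 kcal/mol yet to fall to the minimum at the product end of the path. For the step as a whole, the computed path has a -40.5 kcal/mol reaction energy at B3LYP-D3(BJ)/def2-SVP in the gas phase, in electronic energy, between the minima at the two ends of the path.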